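The bonds to be made and broken in `CC(=O)[N:9]=[S@:1](c1ccoc1)[CH2:3][C:8](C)=[CH2:2]>>CC(=O)[N:9]([CH2:2][C:8](C)=[CH2:3])[S:1]c1ccoc1` are C2-N9 and C3-S1. As drawn, from left to right, this step is a [2,3] rearrangement of an allyl sulfilimine to an N-allyl sulfenamide. In the reactant, sulfur S1 carries three groups: a furan ring, attached through a ring carbon one atom removed from the ring oxygen; the methylene carbon C3; and N9, drawn with a double bond to S1. N9 bears an acetyl group. From C3 the chain runs to C8, which carries a methyl group and a double bond to the terminal methylene carbon C2. The five atoms N9, S1, C3, C8 and C2 make up the chain in which the bonds change, with N9 and C2 at its two ends. C2-N9 forms between those ends, and C3-S1 breaks. C8-C3 rises to a double bond, and C2-C8 drops to a single bond. The bond between sulfur and nitrogen, drawn double in the reactant, is drawn single in the product. In the product, N9 carries the acetyl group, C2 and S1, while S1 is bonded to the furan ring and N9 alone. Sulfur has a defined configuration as drawn in the reactant, and the product bears no such mark there. Nothing was optimised in a solvent model: the gas-phase geometries are kept, and the energy in such a model is computed on them as they are; all barriers rest on electronic energies from B3LYP-D3(BJ)/def2-SVP; the zero of every barrier is the reactant at its lowest located minimum. This step has a barrier of 17.4 kcal/mol in a conductor-like polarizable continuum model of acetonitrile and one of 16.7 kcal/mol in the SMD (solvation model based on density) continuum model of acetonitrile: a change of -0.7 kcal/mol. Among the steps counted for the class, 70 in all, the barrier shifts by a median of -0.7 kcal/mol, in eight of ten steps by -0.8 kcal/mol to -0.4 kcal/mol; this step belongs to those counted and lies within that span. Where a further step of this class comes in, to get the barrier in the SMD model of acetonitrile, take 0.7 kcal/mol off the one in the conductor-like model of acetonitrile; the margin on that is 0.3 kcal/mol, the farthest that the span runs from its median; the margin takes up the spread of the shift: how near a continuum model comes to a real solvent is another matter. Put to this step, the rule gives 17.4 kcal/mol less 0.7 kcal/mol, or 16.7 kcal/mol: to the tenth the barrier computed in the SMD model of acetonitrile; had nothing been taken off, 0.7 kcal/mol would lie between the two. On the same geometries the more reliable ωB97M-V/def2-TZVP puts this step's gas-phase barrier 10.4 kcal/mol higher than B3LYP-D3(BJ)/def2-SVP does.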